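The drawn reaction is `C1[C@H]2[C@@]1(CC[C@H]2[OH:9])C(=O)O.c1[n+:3](ccc(c1)N(C)C)[C:8](C)=O.CC([O-:7])=O>>C1[C@H]([C@@H]2[C@@](C2)(C1)C(=O)O)[O:9][C:8](C)=O.[OH:7]C(=O)C.c1[n:3]ccc(c1)N(C)C`.

In kind, the step is an acyl transfer from an acyl pyridinium ion to an alcohol, with a carboxylate taking the proton.

The substrate is built from a five-membered ring fused to a three-membered ring, and it carries a carboxylic acid group. O9 is its hydroxyl oxygen and bears H9. In the acetyl dimethylaminopyridinium, the acetyl carbon C8 is bonded to the ring nitrogen N3, which has the formal positive charge. O7 is the oxygen of the acetate with the formal negative charge. Between the two sides, O9-C8 forms and H9-O7 forms, while C8-N3 breaks and O9-H9 breaks.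

How high should the barrier be? The forecaster had the structures, the changing bonds, the method and what was asked, but no number. The forecaster reasoned that the carbonyl at C8 would be very electrophilic. It argued that acetate in the gas phase should be a strong base, and it expected the acetate to be placed to take the proton. The forecaster expected some attraction between the ions to be given up, but it thought that the cancelling of the charges would drive the step strongly downhill. From these points the forecaster guessed a value for the barrier.

What should the saddle point look like? The forecaster pictured O9-C8 as substantially formed but long, and it guessed a length for that bond. The forecaster reasoned that gas-phase acetate would be basic enough to pull H9 toward O7, and that developing alkoxide character at O9 would need relief. It expected O9-H9 to be stretched past its normal length, with H9 closer to O9 than to O7, and it guessed a length for that bond too.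

How high is the barrier in the calculation? OrbMol v2 (a neural network potential) supplied geometries and energies. The potential was fitted to ωB97M-V with def2-TZVPD. A small network trained on like steps at the potential's target DFT level corrected each electronic energy. Gas-phase electronic energy is meant, counted from the path's first minimum; in that minimum the molecules form one complex. The reaction as drawn comes with a -18.3 kcal/mol reaction energy, between the two end minima, with the products together as one complex. The step itself has a barrier of 6.0 kcal/mol. The blind forecast of 9.0 kcal/mol for the barrier ended up 3.0 kcal/mol too high. A single conformer and arrangement of the partners was followed, and a lower one is not ruled out.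

How long is the new bond to C8? The optimised saddle point shows an O9-C8 distance of 1.95 Å. The forecast of 1.75 Å for O9-C8 turned out 0.20 Å too short. Beside it stands O9-C8 at 1.36 Å at the end of the path. GFN2-xTB provided the Wiberg bond orders. This bond shows a bond order of 0.30 for O9-C8 in the transition structure.

Where do the two bonds outside the forecast stand? For the bond to the leaving nitrogen, the pair of lengths is C8-N3 at 1.47 Å at the path's reactant end and C8-N3 at 1.54 Å in the transition structure. That bond shows a bond order of 0.82 for C8-N3. The proton's new partner appears as H9-O7 at 1.26 Å in the transition state beside H9-O7 at 0.98 Å at the end of the path. Its strength in the same terms is a bond order of 0.37 for H9-O7 in the transition structure.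

What of the bond that H9 leaves? It has a bond order of 0.45 for O9-H9. The lengths to set beside each other are O9-H9 at 1.00 Å at the reactant end and O9-H9 at 1.15 Å at the saddle. The forecast of 1.15 Å for O9-H9 came out right to the printed digit. Electronic energies hold no zero-point energy, and a hydrogen moves in this step. At the end of this path the pyridine has left the carbon; a shallow tetrahedral adduct on the way is not ruled out at the reference level.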